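`C[CH:3](C)[CH:1](C[C:9](O)=[O:5])[NH2:6]`

A: Begin with the bonds. C9-C3 forms and O5-H6 forms; C3-C1 breaks and N6-H6 breaks. The starting molecule is `C[CH:3](C)[CH:1](C[C:9](O)=[O:5])[NH2:6]`, an amino acid in which C1 carries the amine nitrogen N6, the isopropyl carbon C3 and a methylene group that leads on to the acid carbon C9.

B: So the isopropyl group leaves C1 and lands on C9, while H6 passes from N6 to O5?

A: Yes. C1-N6 rises to a double bond, and C9-O5 drops to a single bond. The result is `[H]/[N:6]=[CH:1]/C[C:9](O)([OH:5])[CH:3](C)C`: an imine at C1, and at C9 a carbon with two hydroxyl groups and the isopropyl group.

B: How are the reacting atoms arranged at the saddle point?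

A: They form a ring of six atoms there.

B: Four bonds made or broken in the same step. How high is the barrier, and how much does the number depend on the level that is asked?

A: The convention comes before any energy: what follows is electronic energy at B3LYP-D3(BJ)/def2-SVP in the gas phase wherever nothing else is named, with each barrier counted from the minimum at the reactant end of the path. The saddle point and the minima on both sides were optimised there, and every other level is a single point on those geometries. For the climb to this saddle point, the calculation gives a barrier of 76.0 kcal/mol in electronic energy above the minimum at the reactant end of the path at B3LYP-D3(BJ)/def2-SVP in the gas phase.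

B: And where does the product end lie?

A: The imine end of the path comes with a reaction energy in electronic energy between the minima at the two ends of the path at B3LYP-D3(BJ)/def2-SVP in the gas phase that comes to 20.3 kcal/mol.

B: Then take away the D3 term and keep the basis set. What is left?

A: The outcome is a barrier of 77.2 kcal/mol in electronic energy above the minimum at the reactant end of the path at B3LYP/def2-SVP//B3LYP-D3(BJ)/def2-SVP in the gas phase. As a shift, set against B3LYP-D3(BJ)/def2-SVP, B3LYP/def2-SVP//B3LYP-D3(BJ)/def2-SVP raises the barrier, counted from the minimum at the reactant end of the path, by 1.1 kcal/mol, both in electronic energy in the gas phase.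

B: Now the two levels with the triple-zeta basis set.

A: One of them yields a barrier of 83.0 kcal/mol in electronic energy above the minimum at the reactant end of the path at M06-2X/def2-TZVP//B3LYP-D3(BJ)/def2-SVP in the gas phase. In terms of the shift, set against B3LYP-D3(BJ)/def2-SVP, M06-2X/def2-TZVP//B3LYP-D3(BJ)/def2-SVP raises the barrier, counted from the minimum at the reactant end of the path, by 7.0 kcal/mol, both in electronic energy in the gas phase.

B: And the remaining one?

A: Here the same saddle point has a barrier of 82.8 kcal/mol in electronic energy above the minimum at the reactant end of the path at ωB97M-V/def2-TZVP//B3LYP-D3(BJ)/def2-SVP in the gas phase. Put as a shift, set against B3LYP-D3(BJ)/def2-SVP, ωB97M-V/def2-TZVP//B3LYP-D3(BJ)/def2-SVP raises the barrier, counted from the minimum at the reactant end of the path, by 6.8 kcal/mol, both in electronic energy in the gas phase.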